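In `C[C:7]1=[C:9](C)[C@H:6](F)[C:3]1=O>>C[C:7](/[C:9](C)=[CH:6]\F)=[C:3]=O` the bond that has to be broken is C3-C6, and the bonds that have to be made are the second bonds of C3-C7 and C9-C6, while C7-C9 gives up its double bond. As drawn, from left to right, this step is an electrocyclic ring opening of a cyclobutenone to a vinylketene. The reactant `C[C:7]1=[C:9](C)[C@H:6](F)[C:3]1=O` is a four-membered ring of C3, C6, C9 and C7. C3 is the ring carbonyl carbon: it bears the oxygen by a double bond outside the ring and is bonded to C6 and C7 by single bonds. C7 and C9 are joined by the ring double bond, and each of them bears one methyl group. C6 is the one saturated ring carbon and the stereocentre of the molecule; it stands between C9 and C3 and bears a fluorine and a hydrogen. The bond that is lost, C3-C6, therefore joins the carbonyl carbon to the carbon with the fluorine. Breaking it opens the ring and leaves a chain of four carbons, C3, C7, C9 and C6, in which each neighbouring pair stays bonded. Along that chain C7-C9 drops to a single bond, C3-C7 rises to a double bond, and C9-C6 rises to a double bond. The product `C[C:7](/[C:9](C)=[CH:6]\F)=[C:3]=O` is open-chain. In it C3 bears two double bonds, one to C7 and one to the oxygen, and C6 is a doubly bonded alkene carbon that keeps its fluorine and hydrogen, with the fluorine drawn on the same side of C9-C6 as C7. The geometries come from B3LYP-D3(BJ)/def2-SVP; the barriers, electronic energies in the gas phase, count from the reactant at its lowest located minimum. The barrier of this step: 39.4 kcal/mol at M06-2X/def2-TZVP; 40.4 kcal/mol at ωB97M-V/def2-TZVP; the move, +1.0 kcal/mol. The class's own record, 578 steps computed alike: a median move of +0.8 kcal/mol, eight of ten from +0.4 kcal/mol to +1.2 kcal/mol: this step lies inside that span. In eight of ten or more of these steps the class's median, added to the barrier at M06-2X/def2-TZVP, gave the barrier at ωB97M-V/def2-TZVP to within 0.4 kcal/mol: on a next step of the class computed alike allow for that much. On this step itself 39.4 kcal/mol with the median added gives 40.2 kcal/mol, 0.2 kcal/mol from the 40.4 kcal/mol at ωB97M-V/def2-TZVP: within that allowance.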